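`CC[C:4](C)=[N+:2]=[N-:9].CC[C:3]#[CH:5]`

The bonds of this step change in a ring of five reacting atoms at the saddle point, C4, N2, N9, C5 and C3, and the reaction as drawn is `CC[C:4](C)=[N+:2]=[N-:9].CC[C:3]#[CH:5]>>CC[C@@:4]1(C)[N:2]=[N:9][CH:5]=[C:3]1CC`. As drawn, from left to right, this step is a 1,3-dipolar cycloaddition of a diazo compound to an alkyne.

What does each partner bring to that ring? The diazo compound `CC[C:4](C)=[N+:2]=[N-:9]` brings three atoms in a row: C4, N2 and N9. C4 is double-bonded to N2, N2 is double-bonded to N9, and the drawing puts a formal positive charge on N2 and a formal negative charge on N9. The alkyne `[CH:5]#[C:3]CC` brings two atoms, C3 and C5, joined by a triple bond.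

What sits on those atoms? C4 carries a methyl group and an ethyl group and has no hydrogen. C3 carries an ethyl group. C5 carries one hydrogen and stands at the open end of the alkyne. N2 and N9 carry no substituent at all.

Which bonds are new? Two bonds form. C4-C3 joins the carbon of the diazo group to the ethyl-bearing carbon of the alkyne. N9-C5 joins the outer nitrogen of the diazo group to the hydrogen-bearing carbon of the alkyne. No bond breaks as drawn.

What becomes of the bonds already there? C4-N2 drops to a single bond. C3-C5, a triple bond in the alkyne, is drawn as a double bond in the product. N2-N9 is drawn double on both sides of the arrow. The formal charges on N2 and N9 are gone from the drawing of the product.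

What does the product carry at the reacting atoms? In `CC[C:3]1=[CH:5][N:9]=[N:2][C@:4]1(C)CC`, C4 is bonded to its methyl group, its ethyl group, N2 and C3, and it is drawn as a stereocentre. C3 bears its ethyl group and is bonded to C4, so ethyl groups stand on two neighbouring ring atoms. C5 bears its hydrogen and is bonded to N9.

Energies are electronic, at B3LYP-D3(BJ)/def2-SVP in the gas phase, counted from the complex of the two partners; how far a bond has come means the share made of its change in Wiberg bond order between the path's two ends. The barrier comes to 15.2 kcal/mol, the reaction energy to -52.2 kcal/mol. The saddle point in numbers: C4-C3 2.31 Å (bond order 0.27) and N9-C5 2.28 Å (bond order 0.27). The 233 steps of its class, computed alike, have a median of 27% for how far the two forming bonds have come at the saddle point, and eight of ten lie between 23% and 30%; here it is 26% on the mean: this step lies inside that span. Cut in two at their median reaction energy, -44.0 kcal/mol, these steps part so: the more downhill half has its saddle points at a median of 25%, the other half at 28%: in this class the bonds have come less far at the saddle points of the more downhill steps; this step is of the more downhill half. Its class beside two others computed alike, in the order of their median reaction energies; each gives that median and the median of how far the bonds have come at the saddle points: this step's own class, 233 steps: -44.0 kcal/mol, 27%; 657 steps of the kind a 1,3-dipolar cycloaddition of a diazo compound to an alkene: -23.3 kcal/mol, 34%; 49 steps of the kind a loss of carbon monoxide from a pyrrole-2,3-dione to an imidoylketene: +39.7 kcal/mol, 75%. Within 4 points of the median of this step's class: there lie eight of ten or more of its steps, and so much a next step of the class has to allow for; less far the more downhill that next step is. At the more reliable ωB97M-V/def2-TZVP the median reaction energy for the 1,3-dipolar cycloaddition of a diazo compound to an alkene would be about -31 kcal/mol in place of -23.3 kcal/mol. At ωB97M-V/def2-TZVP the median reaction energy for the loss of carbon monoxide from a pyrrole-2,3-dione to an imidoylketene would be about +31 kcal/mol in place of +39.7 kcal/mol.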